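Here is the step, and you start with the bonds that have to go: `O=C[C@@H:9]1[CH2:2][N:8]1[N:5]=O>>O=C[CH:9]=[CH2:2].O=[N+:5]=[N-:8]`. C9-N8 and C2-N8 have to break, and the drawing shows no new atom pair joined anywhere. The step drawn here, read from left to right, is a cheletropic loss of nitrous oxide from an N-nitrosoaziridine.

Now read the reactant with me. C9, C2 and N8 make up a three-membered ring. N8 carries the nitroso group, with N5 as its nitrogen. C9 carries the aldehyde group, and C2 is a methylene end. What remains when both ring bonds are gone? C9-C2 rises to a double bond in the product, and N8-N5 rises to a double bond in the nitrous oxide.

The two carbons differ, and that opens the real questions. Do the two ring bonds go in one passage, or does something stop along the way? Does one of them move ahead of the other?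

At the start of the path the ring has a C9-N8 distance of 1.45 Å at the reactant end of the path and a C2-N8 distance of 1.42 Å. At the saddle point the optimised structure has C9-N8 at 1.96 Å and C2-N8 at 1.55 Å at the transition state. Now you need a measure for each bond. By bond order is meant the Wiberg bond order in the IAO basis, by charge the IAO charge, at B3LYP-D3(BJ)/def2-SVP. On that measure the same structure has a C9-N8 bond order of 0.48 at the transition state and a C2-N8 bond order of 0.78. C9-N8 has covered 48% of the way to its product bond order, while C2-N8 has covered 21% of the way to its product bond order.

Which ring bond moves ahead, then? Along the path C9-N8 changes before C2-N8. What motion carries the molecule across? The saddle point has a single imaginary frequency of 498i cm-1, and of the stretching of the two breaking bonds in the imaginary mode, C9-N8 makes up 88%. And is there a stop on the way? The path has a single stage.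

What about the two bonds that gain order? There you find a C9-C2 bond order of 1.14 at the transition state next to an N8-N5 bond order of 1.48. Does N8 take up charge as the ring opens? The calculation has N8 with a charge of -0.11 e at the reactant end of the path and N8 with a charge of -0.19 e at the transition state.

Where does this put the saddle point between reactant and product? The two breaking bonds have made 34% of their change in bond order on average, and the transition state is early.

Only now ask how high it lies. Energies are given in electronic energy at ωB97M-V/def2-TZVP//B3LYP-D3(BJ)/def2-SVP in the gas phase, unless something else is named, and a barrier is counted from the reactant at its lowest located minimum. For this step the calculation gives a barrier in electronic energy above the reactant at its lowest located minimum at ωB97M-V/def2-TZVP//B3LYP-D3(BJ)/def2-SVP in the gas phase that comes to 25.8 kcal/mol. And where does the step end? It ends at a -26.5 kcal/mol reaction energy in electronic energy between the separate, relaxed molecules of the two sides at ωB97M-V/def2-TZVP//B3LYP-D3(BJ)/def2-SVP in the gas phase.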